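`C[C:4](/[CH:6]=[C:5](/c1ccncc1)[CH:7]=[CH2:2])=[C:9]=O`

The bonds to make and break lie among the labelled atoms C9, C4, C6, C5, C7 and C2 in `C[C:4](/[CH:6]=[C:5](/c1ccncc1)[CH:7]=[CH2:2])=[C:9]=O>>C[C:4]1=[CH:6][C:5](c2ccncc2)=[CH:7][CH2:2][C:9]1=O`. As drawn, from left to right, this step is a six-electron ring closure of a dienylketene to a cyclohexa-2,4-dienone. The left-hand molecule is an open chain. C9 is the ketene carbon, double-bonded to both the oxygen and C4. C4 carries a methyl group and is joined by a single bond to C6, which carries one hydrogen. C6 is double-bonded to C5, and C5 bears a pyridine ring, attached through the carbon across from the ring nitrogen. C5 is single-bonded to C7, which carries one hydrogen and is double-bonded to C2, a methylene end. The right-hand molecule is a six-membered ring ketone. The one new bond is C9-C2, which closes that ring, and nothing breaks outright. C9-C4 drops to a single bond. C4-C6 rises to a double bond. C6-C5 drops to a single bond. C5-C7 rises to a double bond. C7-C2 drops to a single bond. C9 is now the ring's carbonyl carbon, bonded to C4 and C2, and C2 is now a ring methylene, bonded to C7 and C9. One set of geometries, optimised at B3LYP-D3(BJ)/def2-SVP, serves both levels; by reaction energy is meant the difference between the minima at the two ends of the path; the energies are electronic, in the gas phase. This step's reaction energy reads -32.8 kcal/mol at B3LYP-D3(BJ)/def2-SVP and -29.9 kcal/mol at B3LYP-D3(BJ)/def2-TZVP: the reaction energy shifts by +2.9 kcal/mol. Within the class, over 67 counted steps, the median shift is +2.7 kcal/mol, with eight of ten between +2.2 kcal/mol and +3.1 kcal/mol; this step is among those counted and lies inside that span. For a further step of this class, its reaction energy at B3LYP-D3(BJ)/def2-SVP plus 2.7 kcal/mol stands for the one at B3LYP-D3(BJ)/def2-TZVP, with a margin of 0.5 kcal/mol (how far the span above reaches from its median); the margin is on the shift between the two levels alone, not on how accurate either level is. Applied to this step, the rule turns -32.8 kcal/mol into -30.1 kcal/mol (plus 2.7 kcal/mol); the value computed at B3LYP-D3(BJ)/def2-TZVP is -29.9 kcal/mol; the difference, 0.2 kcal/mol, is inside the margin.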